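`C[C:8]([CH3:4])=[CH:2][C-:5](C)[N+:9]#[C:6]C#N`

What happens to this hydrogen shift when the group on C6 is a cyano group in one reaction and an isopropyl group in the other?

Let us begin with the drawing, as it already tells us a good deal. The cyano member is `C[C:8]([CH3:4])=[CH:2][C-:5](C)[N+:9]#[C:6]C#N>>C[C:8](=[CH2:4])/[CH:2]=[C:5](C)\[N:9]=[CH:6]\C#N`. The isopropyl member starts from `C[C:8]([CH3:4])=[CH:2][C-:5](C)[N+:9]#[C:6]C(C)C` and ends at `[CH2:4]=[C:8](C)/[CH:2]=[C:5](C)\[N:9]=[CH:6]\C(C)C`. Follow the labels in the cyano reaction: C6 is bound to N9 and carries the group we vary, and C4 is a methyl carbon on C8. Hydrogen H4 travels from C4 to C6, while the chain between those two atoms runs through C8, C2, C5 and N9. H4-C4 breaks and H4-C6 forms. C4-C8 rises to a double bond, C2-C5 rises to a double bond, C6-N9 drops to a double bond, and C8-C2 drops to a single bond. The reactant has formal charges on C5 and N9, and the product has none.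

Now see where the change sits. The varied group stands directly on C6, an atom that gains a bond. Everything else in the two reactants is identical.

That leaves some open questions. What does the swap do to the barrier? What does it do to the new bond at C6, and to the old one at C4? Where does each step end?

Take the energy of the barrier to begin with. Throughout, energies are given in electronic energy at ωB97M-V/def2-TZVP//B3LYP-D3(BJ)/def2-SVP in the gas phase and a barrier is counted from the reactant at its lowest located minimum, unless something else is named. For our pair, from the isopropyl member to the cyano member the barrier in electronic energy above the reactant at its lowest located minimum at ωB97M-V/def2-TZVP//B3LYP-D3(BJ)/def2-SVP in the gas phase goes up by 2.7 kcal/mol, from 14.0 kcal/mol to 16.7 kcal/mol.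

Next, look inside each transition state, starting from the bond on the altered atom and reading it beside the bond at C4. For progress along a bond, the bond orders are of Wiberg's kind, in the IAO basis, at B3LYP-D3(BJ)/def2-SVP. In the cyano reaction, H4-C4 at the transition state of the cyano member, 1.32 Å, is shorter than H4-C6, 1.39 Å. Progress gives this answer: at the transition state of the cyano member, H4-C4 and H4-C6 are about equally far along. Now the isopropyl reaction, where H4-C4 at the transition state of the isopropyl member, 1.31 Å, is shorter than H4-C6, 1.42 Å. Its progress reads likewise: at the transition state of the isopropyl member, H4-C4 and H4-C6 are about equally far along.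

Put the two side by side, and the two members are about the same in the H4-C6 distance, the H4-C4 distance, the share of its change in bond order that H4-C6 has made and the share of its change in bond order that H4-C4 has made, all at the transition state. As for the place on the path, the transition state is central in both members.

Where does each step end? Compare the two products with their reactants: the reaction energy in electronic energy between the reactant and the product, each at its lowest located minimum at ωB97M-V/def2-TZVP//B3LYP-D3(BJ)/def2-SVP in the gas phase for the cyano member, -22.4 kcal/mol, is higher than that for the isopropyl member, -26.0 kcal/mol.

Finally, you can view the same pair of barriers on the geometries themselves: the barrier in electronic energy above the reactant at its lowest located minimum at B3LYP-D3(BJ)/def2-SVP in the gas phase for the isopropyl member, 10.8 kcal/mol, is lower than that for the cyano member, 13.2 kcal/mol.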